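Look first at the reactant, `CS[C:8](=[S:6])[O:5][C@H:4](C#N)[CH2:7]C(F)(F)F`. C4 bears a cyano group, one hydrogen and O5. Its neighbour C7 bears a trifluoromethyl group and two hydrogens, one of them H7. O5 is bonded to C8, and C8 carries S6 as a double-bonded sulfur and a further sulfur with a methyl group on it.

Which bonds must change? The step as drawn is `CS[C:8](=[S:6])[O:5][C@H:4](C#N)[CH2:7]C(F)(F)F>>CS[C:8]([SH:6])=[O:5].N#C/[CH:4]=[CH:7]\C(F)(F)F`. The bond H7-S6 forms, while H7-C7 and C4-O5 break. C7-C4 rises to a double bond, O5-C8 rises to a double bond, and C8-S6 drops to a single bond. At the transition state the reacting atoms form a ring of six atoms.

Where do the two paths part? Their bonds are the same, and each path goes by the name of its alkene. The Z-alkene path runs from the reactant drawn above to `N#C/[CH:4]=[CH:7]\C(F)(F)F`. The E-alkene path runs from `CS[C:8](=[S:6])[O:5][C@@H:4](C#N)[CH2:7]C(F)(F)F` to `N#C/C=C/C(F)(F)F`. The reactants drawn for these paths are mirror images, and either enantiomer can take either path. Both paths also give `CSC(=O)S`.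

What should tell them apart? From the structures, the forecaster reasoned that H7 and O5 would have to leave on the same side. On the Z-alkene path the cyano and trifluoromethyl groups would then have to eclipse each other in the cyclic arrangement. On the E-alkene path they should sit on opposite sides of the developing double bond. The forecaster thought that the slim, linear cyano group would keep this repulsion small. The forecaster assumed that conjugation with the nitrile would be equal on both paths. The forecaster expected that the E-alkene path would have the lower barrier. The forecaster guessed a figure for the gap as well.

Now the barriers. Energies are given in electronic energy at ωB97M-V/def2-TZVP//B3LYP-D3(BJ)/def2-SVP in the gas phase and a barrier is counted from the reactant at its lowest located minimum, unless something else is named. On their order, the blind forecast that the E-alkene path would have the lower barrier holds: the barrier in electronic energy above the reactant at its lowest located minimum at ωB97M-V/def2-TZVP//B3LYP-D3(BJ)/def2-SVP in the gas phase on the Z-alkene path, 45.6 kcal/mol, is higher than that on the E-alkene path, 44.5 kcal/mol. The blind forecast of 2.0 kcal/mol for the gap by which the E-alkene path would lie below the other, both barriers taken in electronic energy above the reactant at its lowest located minimum at ωB97M-V/def2-TZVP//B3LYP-D3(BJ)/def2-SVP in the gas phase, came out 0.9 kcal/mol too large, which counts as a hit.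

How do the two paths compare in the end? The E-alkene path is favoured over the Z-alkene path, of the paths computed. In the calculation, the barrier in electronic energy above the reactant at its lowest located minimum at ωB97M-V/def2-TZVP//B3LYP-D3(BJ)/def2-SVP in the gas phase of the E-alkene path lies 1.1 kcal/mol below that of the Z-alkene path.

How far have the bonds come at the two transition states? The bond orders are of Wiberg's kind, in the IAO basis, at B3LYP-D3(BJ)/def2-SVP. The transition state is central in both paths. Set side by side, the two paths are about the same in the H7-S6 distance, the H7-C7 distance, the C4-O5 distance, the mean share of their change in bond order that the three forming and breaking bonds have made and the synchronicity, all at the transition state.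

Within each path the bonds can also be set against one another. At the Z-alkene transition state, C4-O5 is further along than H7-C7, and at the E-alkene transition state, H7-C7 and H7-S6 are about equally far along.

What of the two product sides? The reaction energy in electronic energy between the separate, relaxed molecules of the two sides at ωB97M-V/def2-TZVP//B3LYP-D3(BJ)/def2-SVP in the gas phase on the E-alkene path, 9.4 kcal/mol, is lower than that on the Z-alkene path, 11.7 kcal/mol.

One question remains: what do the barriers come to at the level of the geometries? The barrier in electronic energy above the reactant at its lowest located minimum at B3LYP-D3(BJ)/def2-SVP in the gas phase on the Z-alkene path, 37.9 kcal/mol, and that on the E-alkene path, 37.0 kcal/mol, are about the same.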